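The trifluoromethyl member: `C[C@@H:4]1[CH:8]=[C:9](C(F)(F)F)[CH2:3][S:7]1(=O)=O>>C/[CH:4]=[CH:8]/[C:9](C(F)(F)F)=[CH2:3].O=[S:7]=O`. The acetyl member: `CC(=O)[C:9]1=[CH:8][C@H:4](C)[S:7](=O)(=O)[CH2:3]1>>CC(=O)[C:9](/[CH:8]=[CH:4]/C)=[CH2:3].O=[S:7]=O`. The pair shown is made of two reactions of a single class: from left to right as drawn, a cheletropic loss of sulfur dioxide from a 3-sulfolene to a diene each time.

One group separates the two reactions: C9 bears a trifluoromethyl group in the trifluoromethyl member and an acetyl group in the acetyl member. The left-hand side of each reaction holds one molecule, a five-membered ring with one sulfur atom. In that ring, S7 carries two oxygen atoms and is bonded to C3 and C4, C4 carries a methyl group, and C8 and C9 share the double bond. The right-hand side holds two molecules: sulfur dioxide, which contains S7, and an open-chain diene with the carbon sequence C4, C8, C9, C3. In both members, C4-S7 breaks and C3-S7 breaks, and S7 keeps no bond to carbon. C4-C8 rises to a double bond. C9-C3 rises to a double bond. C8-C9 drops to a single bond. The changed group therefore sits on an atom whose bonds change, on both sides: on the left at a ring alkene carbon, with C3 between C9 and S7; on the right at an inner diene carbon, next to the methylene end C3.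

Neither the kind of energy nor the medium changes: each number is an electronic reaction energy in the gas phase; at neither level is a structure relaxed again: reactants and products stand as optimised at B3LYP-D3(BJ)/def2-SVP; for both members the reaction energy is taken between the separate, relaxed molecules of the two sides, right-hand side less left-hand side; reaction energies are ranked with their signs, the more negative being the lower, and not ranked at 1.0 kcal/mol or less apart. At M06-2X/def2-TZVP, 15.2 kcal/mol is computed as the reaction energy of the trifluoromethyl member, 19.4 kcal/mol as that of the acetyl member; the trifluoromethyl member's reaction energy is the lower of the two, by 4.2 kcal/mol. At ωB97M-V/def2-TZVP the trifluoromethyl member shows a reaction energy of 16.4 kcal/mol, the acetyl member one of 20.2 kcal/mol, so that the trifluoromethyl member lies 3.8 kcal/mol lower. The acetyl member's reaction energy less the trifluoromethyl member's equals the energy of an exchange on paper, in which the acetyl member's reaction runs forwards and the trifluoromethyl member's backwards. From M06-2X/def2-TZVP to ωB97M-V/def2-TZVP, +1.2 kcal/mol is the shift of the trifluoromethyl member's reaction energy and +0.8 kcal/mol that of the acetyl member's; the difference reads +4.2 kcal/mol at M06-2X/def2-TZVP and +3.8 kcal/mol at ωB97M-V/def2-TZVP and so changes by 0.4 kcal/mol. Within the class (397 counted pairs from 293 reactions), a pair's difference changes by a median of 0.2 kcal/mol, against 0.9 kcal/mol for a reaction energy alone, both as sizes; in eight pairs out of ten the change is 0.5 kcal/mol or less; 300 pairs can be ranked at M06-2X/def2-TZVP, and at ωB97M-V/def2-TZVP the ranking is unchanged in 285, reversed in none and lost, as too close, in 15; that count includes this pair. Given a further pair from this class, no correction is applied: the difference at M06-2X/def2-TZVP is taken over at ωB97M-V/def2-TZVP, and eight times out of ten that misses by 0.5 kcal/mol or less; of the 300 ranked pairs the ranking survives in 285; the 0.2 kcal/mol of a difference compares with 0.9 kcal/mol for a reaction energy on its own: at least double; whether either level is right in itself, these counts do not say. This pair's own difference changes by 0.4 kcal/mol between the two settings, within the rule's 0.5 kcal/mol; at M06-2X/def2-TZVP as at ωB97M-V/def2-TZVP, the lower reaction energy belongs to the trifluoromethyl member.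

How often such an estimate holds was counted on some computed cases of the class; for further cases it may hold less often.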